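Notes to self on the nitrogen shift in `C/C=C\C(=O)NO`. The forecaster thought at once of a migration of nitrogen across a three-carbon unit with no proton moving. The forecaster reasoned that a shift through so small a ring would be electronically disfavoured and should carry a high barrier, even if the lone pair on nitrogen could help to bridge.

What the drawing says, for my own orientation: `C/[CH:1]=[CH:9]\[C:5](=[O:7])[NH:2]O>>C[CH:1]([CH:9]=[C:5]=[O:7])[NH:2]O`. N2 carries a hydroxyl group and sits on the carbonyl carbon C5. C1 is the alkene carbon that bears the methyl group. N2-C1 forms and N2-C5 breaks. C9-C1 drops to a single bond, and C5-C9 rises to a double bond. The product `C[CH:1]([CH:9]=[C:5]=[O:7])[NH:2]O` has the carbon chain ending in two cumulated double bonds, with the nitrogen now on a saturated carbon. The reacting atoms N2, C1, C9 and C5 close a ring of four atoms at the transition state.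

Back to the forecast. The forecaster argued that the stabilisation of the amide linkage would have to be given up. It reasoned that the product should lie above the starting material in energy. The forecaster concluded that the transition state should look like the product, and it thought the energy would climb toward the product side before the bridged geometry is reached. The forecaster pictured the breaking bond as already stretched, and it expected the forming bond to be only slightly longer than the breaking one.

Now the geometry. The saddle point of the calculation has 1.94 Å for N2-C1 and 1.52 Å for N2-C5 at the transition state. For reference, the calculation gives N2-C5 measuring 1.37 Å at the reactant end of the path. The new bond ends as N2-C1 measuring 1.47 Å at the product end of the path.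

How far has each bond got? A convention to fix: bond orders are Wiberg bond orders in the IAO basis and charges are IAO charges, at B3LYP-D3(BJ)/def2-SVP. By that count, N2-C1 has covered 51% of the way to its product bond order at the transition state, and N2-C5 has covered 28% of the way to its product bond order. The calculation also finds that on average the two forming and breaking bonds stand at 40% of their change in bond order. On the sequence, along the path N2-C1 changes before N2-C5. On the form of the path, the path runs in two stages through a single transition state, with no minimum between them. The calculation assigns a synchronicity of 0.71 at the transition state.

The skeleton is worth a look too. The calculation gives a C9-C1 bond order of 1.27 at the transition state and a C5-C9 bond order of 1.34. The carbonyl shows a C5-O7 bond order of 1.65.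

Then the energies, and the convention for them: the level is ωB97M-V/def2-TZVP//B3LYP-D3(BJ)/def2-SVP in the gas phase and the energies are given in electronic energy, unless something else is named; a barrier is counted from the minimum at the reactant end of the path. The calculation finds that the same saddle point gives a barrier in electronic energy above the minimum at the reactant end of the path in the gas phase of 51.0 kcal/mol at B3LYP-D3(BJ)/def2-SVP, 52.4 kcal/mol at M06-2X/def2-TZVP and 51.1 kcal/mol at ωB97M-V/def2-TZVP. For the whole step the calculation gives a reaction energy of 16.6 kcal/mol in electronic energy between the minima at the two ends of the path at ωB97M-V/def2-TZVP//B3LYP-D3(BJ)/def2-SVP in the gas phase.

Verdicts, item by item. On the height of the climb: the blind forecast of 50.0 kcal/mol for the barrier in electronic energy above the minimum at the reactant end of the path at ωB97M-V/def2-TZVP//B3LYP-D3(BJ)/def2-SVP in the gas phase came out 1.1 kcal/mol too low, which counts as a hit. On the forming bond: the blind forecast of 2.10 Å for N2-C1 at the transition state came out 0.16 Å too long. On the breaking bond: the forecast of 1.92 Å for N2-C5 came out 0.40 Å too long. On where the saddle point sits along the path: the blind forecast that the transition state would be late does not hold: this is an early transition state.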